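Let us begin at the reactant end of the path, with two separate molecules and every bond still as drawn in them. Here is the step, with its labels: `C=C[N:8]=[N+:4]=[N-:5].Clc1cccc([C:1]#[CH:7])c1>>C=C[n:8]1[n:4][n:5][cH:7][c:1]1-c1cccc(Cl)c1`.

Go through the left side with me. In the azide, three nitrogens stand in a row: N8 carries the vinyl group, N4 in the middle has a positive formal charge, and N5 at the outer end has a negative one. Its partner is the alkyne, with C1 and C7 joined by a triple bond. C1 carries the phenyl ring, with its chlorine meta to the alkyne, and C7 carries a hydrogen.

Now the right side. The product holds a new five-membered ring. Walk around it and you meet N8, N4, N5, C7 and C1, and then you are back at N8. The vinyl group stays on N8, the chlorophenyl ring stays on C1, and the hydrogen stays on C7. Two bonds form: N8-C1 and N5-C7. C1-C7, drawn triple on the left, and N4-N5, drawn double on the left, both become bonds of the ring.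

The step drawn here, read from left to right, is a 1,3-dipolar cycloaddition of an azide to an alkyne.

You need the ground rules for the numbers next. Here the level is B3LYP-D3(BJ)/def2-SVP in the gas phase, energies are told in electronic energy and a barrier is measured from the complex of the two partners, save where something else is named. By bond order is meant the Wiberg bond order in the IAO basis, by charge the IAO charge.

Put your eye on N8-C1 and N5-C7 in the calculation. 3% into the stretch of the path in which the bonds change, the electronic energy at B3LYP-D3(BJ)/def2-SVP in the gas phase stands at 13.4 kcal/mol above the complex of the two partners; N8-C1 is 2.48 Å long (bond order 0.07), N5-C7 is 2.46 Å long (0.08).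

Where along the way does the transition state lie? The transition state lies at 29% of the stretch of the path in which the bonds change.

How high is it? The computed climb comes out as a barrier of 19.4 kcal/mol in electronic energy above the complex of the two partners at B3LYP-D3(BJ)/def2-SVP in the gas phase. Beside it stands a barrier of 23.9 kcal/mol in electronic energy above the complex of the two partners at ωB97M-V/def2-TZVP//B3LYP-D3(BJ)/def2-SVP in the gas phase.

How much of the change in bond order has been made at the transition state? At the transition state the two forming bonds stand, on average, at 22% of their change in bond order; under 40% counts as early and over 60% as late, so it is early; the per cent of the stretch measures something else, the place on the way.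

The path runs in one stage.

Return now to N8-C1 and N5-C7 in the computed path. 98% into the stretch of the path in which the bonds change, the electronic energy at B3LYP-D3(BJ)/def2-SVP in the gas phase stands at 48.5 kcal/mol below the complex of the two partners; N8-C1 is 1.50 Å long (bond order 1.11), N5-C7 is 1.38 Å long (1.29). At 98% of that stretch the path is not yet at its end: the energy there lies 15.7 kcal/mol above the minimum at the product end of the path. The calculation gives a reaction energy that comes to -64.2 kcal/mol in electronic energy between the minima at the two ends of the path at B3LYP-D3(BJ)/def2-SVP in the gas phase.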